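How high is the barrier when this four-membered ring breaks into two molecules, and how far does that figure depend on the kind of calculation?

Look first at what sits around the reacting atoms in `C[CH:9]1[C:2](=O)[O:7][C:6]1=O>>C[CH:9]=[C:2]=O.O=[C:6]=[O:7]`: C9 carries a methyl group and a hydrogen, while C2 and C6 each carry a carbonyl oxygen. The steps of one class all share one pattern of changing bonds between the same elements; in this step a carbon-carbon bond breaks, a carbon-oxygen bond breaks, a carbon-carbon single bond becomes a double bond and a carbon-oxygen single bond becomes a double bond; the members are steps that start from one molecule, taken from two public data sets and computed anew. For the class it counts which bonds change and which of them share an atom, nothing else in the molecule; no member has more than 9 non-hydrogen atoms.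

The reactant is a cyclic anhydride with a four-membered ring of C9, C2, O7 and C6, in which C9 and O7 each stand between C2 and C6. Two ring bonds break, C9-C6 and C2-O7, and they lie opposite each other in the ring. Of the other two ring bonds, C9-C2 rises to a double bond and C6-O7 rises to a double bond. These new double bonds give methylketene, `C[CH:9]=[C:2]=O`, with C2 doubly bonded to C9 and to its oxygen, and carbon dioxide, `O=[C:6]=[O:7]`, with C6 doubly bonded to O7 and to its own oxygen. At the saddle point, the reacting atoms C9, C2, O7 and C6 form a ring of four atoms.

Electronic energies in the gas phase, barriers from the minimum at the reactant end of the path; both levels on geometries from B3LYP-D3(BJ)/def2-SVP. From M06-2X/def2-TZVP to ωB97M-V/def2-TZVP this step's barrier goes from 34.8 kcal/mol to 35.0 kcal/mol: by +0.2 kcal/mol. In its class, 99 steps computed alike, the same change comes to -0.9 kcal/mol in the median and to between -1.5 kcal/mol and +0.7 kcal/mol in eight of ten: this step lies inside that span. A median move of -0.9 kcal/mol against an allowance of 1.6 kcal/mol: on a next step of this class computed alike the median settles little; the barrier at M06-2X/def2-TZVP with the median added came within that allowance of the barrier at ωB97M-V/def2-TZVP in eight of ten or more of these steps. Left as it stands, this step's 34.8 kcal/mol at M06-2X/def2-TZVP lies 0.2 kcal/mol from its barrier at ωB97M-V/def2-TZVP; once the median is added the distance is 1.1 kcal/mol (the sum: 33.9 kcal/mol): within the allowance; on this step the median added makes the miss larger, not smaller. This step is itself among the 99 steps counted.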